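`C/[N:1]=[N+:3](\C)[N-:5]C(=O)C(F)(F)F.[CH:4]#[CH:8]>>C[N:1]1[N:3](C)[N:5](C(=O)C(F)(F)F)[CH:8]=[CH:4]1`

`CC[N-:5]/[N+:3](C)=[N:1]/C.[CH:4]#[CH:8]>>CC[N:5]1[N:3](C)[N:1](C)[CH:4]=[CH:8]1`

Read from left to right, both reactions drawn here are of one class: each is a 1,3-dipolar cycloaddition of an azimine to an alkyne.

Same in both: the alkyne is plain acetylene, C4 and C8 with one hydrogen each, and the azimine is a chain of three nitrogens, N1, N3 and N5. N1 carries a methyl group, and so does the central N3, which has the formal plus charge; N5, at the other end of the chain, has the formal minus charge. The new bonds are shared as well: N1-C4 forms at one end of the chain and N5-C8 at the other. Nothing breaks as drawn. N1-N3 drops to a single bond, and C4-C8 goes from triple to double. The one group that differs sits on N5: in the trifluoroacetyl member it is a carbonyl carbon bearing a trifluoromethyl group, in the ethyl member a two-carbon alkyl chain. It stands directly on an atom that gains a bond. In each product, N1, N3, N5, C8 and C4 make a ring of five atoms, neutral as drawn, with methyl groups on N1 and N3. The trifluoroacetyl member's product has the trifluoroacetyl group on N5, and the ethyl member's has the ethyl group there.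

Each structure is the one optimised at B3LYP-D3(BJ)/def2-SVP, whatever the level of its energy; the barriers are told in electronic energy, in the gas phase; for either member a barrier is the height above the separated molecules; which barrier is the lower is said only for gaps over 1.0 kcal/mol.

At B3LYP-D3(BJ)/def2-SVP one finds a barrier of 6.5 kcal/mol for the trifluoroacetyl member and of 13.8 kcal/mol for the ethyl member: the trifluoroacetyl member has the lower one, by 7.3 kcal/mol.

At B3LYP-D3(BJ)/def2-TZVP the calculation gives 11.6 kcal/mol for the trifluoroacetyl member and 17.6 kcal/mol for the ethyl member; the gap is 6.0 kcal/mol, and the lower barrier is the trifluoroacetyl member's.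

With the change of level the trifluoroacetyl member's barrier moves by +5.1 kcal/mol and the ethyl member's by +3.8 kcal/mol; the ethyl member's barrier less the trifluoroacetyl member's makes a gap of +7.3 kcal/mol before the change and of +6.0 kcal/mol after, a move of 1.3 kcal/mol.

For the 532 pairs counted in this class, which 359 reactions make up, a barrier's move has a median size of 5.1 kcal/mol, a gap's move one of 0.6 kcal/mol, and eight of ten gaps move by no more than 1.4 kcal/mol; where the gap is called at B3LYP-D3(BJ)/def2-SVP, in 355 pairs, the order holds at B3LYP-D3(BJ)/def2-TZVP in 311, turns in none and is too close to call in 44; the count holds this pair too.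

With a further pair of the class in view, the gap at B3LYP-D3(BJ)/def2-SVP carries over to B3LYP-D3(BJ)/def2-TZVP as it is, within 1.4 kcal/mol in eight cases of ten; the barriers themselves move at least twice as far: 5.1 kcal/mol in the median against 0.6 kcal/mol; none of these numbers says how accurate either level is.

This pair's own move of the gap, 1.3 kcal/mol, lies within the 1.4 kcal/mol of eight in ten; and the order stands: the lower barrier is the trifluoroacetyl member's at B3LYP-D3(BJ)/def2-SVP and at B3LYP-D3(BJ)/def2-TZVP.

How often such an estimate holds was counted on some computed cases of the class; for further cases it may hold less often.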